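Look at the two molecules on the table today, because everything that follows starts from this one pair. Take `[CH:3]#[N+:8][NH-:4]`: C3 is tied to N8 by a triple bond, N8 is joined to N4, N8 bears a formal positive charge, and N4 bears a hydrogen and a formal negative charge. Its partner is `CC(=O)c1ccc([C:9]#[CH:5])cc1`, with a triple bond between C9 and C5. C9 stands on the benzene ring that carries the acetyl group, and C5 bears a hydrogen. C9 is therefore the substituted carbon, and C5 is the unsubstituted one.

What can this pair do? You have two ends on each molecule, C3 and N4 on one side, C9 and C5 on the other, and there are two ways to pair them. Here is the substituted carbon at carbon path: `[CH:3]#[N+:8][NH-:4].CC(=O)c1ccc([C:9]#[CH:5])cc1>>CC(=O)c1ccc(-[c:9]2[cH:3][n:8][nH:4][cH:5]2)cc1`. C3-C9 forms and N4-C5 forms, giving `CC(=O)c1ccc(-c2cn[nH]c2)cc1`. Now the substituted carbon at nitrogen path: `[CH:3]#[N+:8][NH-:4].CC(=O)c1ccc([C:9]#[CH:5])cc1>>CC(=O)c1ccc(-[c:9]2[nH:4][n:8][cH:3][cH:5]2)cc1`. Here C3-C5 forms and N4-C9 forms, giving `CC(=O)c1ccc(-[c:9]2[cH:5][cH:3][n:8][nH:4]2)cc1`. Two bonds form in each case, and you can check that each product holds a five-membered ring of C3, N8, N4, C9 and C5. N4 keeps its hydrogen in both products. What differs is the partner of the substituted carbon: C3 on one path, N4 on the other.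

So what is open? How far have the new bonds come at each transition state? Do the two new bonds of one path keep pace with each other? How high is each barrier? Can the calculation tell the two paths apart?

Start with the bonds, and fix the measure. By bond order is meant the Wiberg bond order in the IAO basis, at B3LYP-D3(BJ)/def2-SVP. Follow the substituted carbon at carbon path to its transition state, where the reacting atoms form a ring of five atoms. What share has each new bond made? C3-C9 has covered 16% of the way to its product bond order at the transition state of the substituted carbon at carbon path, and N4-C5 has covered 18% of the way to its product bond order. Now turn to the substituted carbon at nitrogen path, again with a ring of five atoms at its transition state. C3-C5 has covered 18% of the way to its product bond order at the transition state of the substituted carbon at nitrogen path, and N4-C9 has covered 12% of the way to its product bond order.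

How high are the two barriers, then? You need one convention for the energies. The level is ωB97M-V/def2-TZVP//B3LYP-D3(BJ)/def2-SVP in the gas phase, the energies are given in electronic energy and a barrier is counted from the separated molecules, unless something else is named. The barrier in electronic energy above the separated molecules at ωB97M-V/def2-TZVP//B3LYP-D3(BJ)/def2-SVP in the gas phase on the substituted carbon at nitrogen path, 8.4 kcal/mol, and that on the substituted carbon at carbon path, 9.3 kcal/mol, are about the same. As a single gap, the barrier in electronic energy above the separated molecules at ωB97M-V/def2-TZVP//B3LYP-D3(BJ)/def2-SVP in the gas phase of the substituted carbon at carbon path and that of the substituted carbon at nitrogen path lie 0.9 kcal/mol apart, which counts as about the same. What is the verdict? The substituted carbon at nitrogen path and the substituted carbon at carbon path lie too close to name a winner. And the two products, seen from the starting molecules? The reaction energy in electronic energy between the separate, relaxed molecules of the two sides at ωB97M-V/def2-TZVP//B3LYP-D3(BJ)/def2-SVP in the gas phase on the substituted carbon at nitrogen path, -111.5 kcal/mol, and that on the substituted carbon at carbon path, -111.0 kcal/mol, are about the same.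

What sets the two transition states apart? Ask one question at a time. Where do they stand on the path? The transition state is early in both paths. How much of the bond change has been made there? The mean share of their change in bond order that the two forming bonds have made at the transition state of the substituted carbon at nitrogen path, 15%, and that at the transition state of the substituted carbon at carbon path, 17%, are about the same. Do the two new bonds keep pace? The synchronicity at the transition state of the substituted carbon at nitrogen path, 0.79, is smaller than that at the transition state of the substituted carbon at carbon path, 0.96.

Finally, look at the two barriers once more, this time at the level that produced the geometries. The barrier in electronic energy above the separated molecules at B3LYP-D3(BJ)/def2-SVP in the gas phase on the substituted carbon at nitrogen path, 4.9 kcal/mol, is lower than that on the substituted carbon at carbon path, 6.8 kcal/mol.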